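Start with what is drawn. In `COC[N:8]=[N+:4]=[N-:2].Fc1cc(F)cc(C[C:1]#[CH:3])c1>>COC[n:8]1[n:4][n:2][cH:3][c:1]1Cc1cc(F)cc(F)c1` the azide nitrogen N8 carries a methoxymethyl group, the alkyne carbon C1 carries a methylene with a difluorophenyl ring, and the terminal alkyne carbon C3 carries a hydrogen. N8-C1 forms and N2-C3 forms, and the product holds a ring of five atoms.

The cyanomethyl member starts from the azide `N#CC[N:8]=[N+:4]=[N-:2]` and the same alkyne. The change sits on N8, an atom that takes on a new bond. A methylene stands on N8 in both members, and beyond it comes either the methoxy oxygen or the cyano group.

What should such a change do to the barrier? The forecaster reasoned that both groups would act mainly by induction through the one saturated carbon. It expected the cyano group to withdraw electron density strongly and to make N8 a better acceptor toward C1. It expected the methoxy group to withdraw much more weakly, which would leave that azide close to a plain alkyl azide. The forecaster expected the cyanomethyl member to have the lower barrier, and it judged that the single methylene would let through only part of the effect.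

The level is ωB97M-V/def2-TZVP//B3LYP-D3(BJ)/def2-SVP in the gas phase, the energies are given in electronic energy and a barrier is counted from the separated molecules, unless something else is named. The blind forecast that the cyanomethyl member would have the lower barrier holds: the barrier in electronic energy above the separated molecules at ωB97M-V/def2-TZVP//B3LYP-D3(BJ)/def2-SVP in the gas phase for the methoxymethyl member, 18.0 kcal/mol, is higher than that for the cyanomethyl member, 16.5 kcal/mol. On the size of the gap, the blind forecast of 1.5 kcal/mol for the gap by which the cyanomethyl member would lie below the other, both barriers taken in electronic energy above the separated molecules at ωB97M-V/def2-TZVP//B3LYP-D3(BJ)/def2-SVP in the gas phase, came out exactly right, which counts as a hit. In the calculation, the barrier in electronic energy above the separated molecules at ωB97M-V/def2-TZVP//B3LYP-D3(BJ)/def2-SVP in the gas phase of the methoxymethyl member lies 1.5 kcal/mol above that of the cyanomethyl member.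

What do the two transition states look like? Bond orders are Wiberg bond orders in the IAO basis and charges are IAO charges, at B3LYP-D3(BJ)/def2-SVP. The changed group stands on N8. The bond to ask about next is N8-C1, with N2-C3 beside it. N8-C1 at the transition state of the methoxymethyl member, 2.25 Å, is longer than N2-C3, 2.10 Å. In the cyanomethyl member, N2-C3 at the transition state of the cyanomethyl member, 2.09 Å, is shorter than N8-C1, 2.26 Å. The transition state is early in both members. Set side by side, the two members are about the same in the N8-C1 distance, the N2-C3 distance, the charge on N8, the charge on C1 and the charge on C3, all at the transition state.

That leaves N2, the end of the azide away from the changed group. The charge on N2 at the transition state of the cyanomethyl member, -0.13 e, is more positive than that at the transition state of the methoxymethyl member, -0.16 e.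

Where does the step end? Both members end in a triazole with the varied group still on N8. The reaction energy in electronic energy between the separate, relaxed molecules of the two sides at ωB97M-V/def2-TZVP//B3LYP-D3(BJ)/def2-SVP in the gas phase for the cyanomethyl member, -76.3 kcal/mol, and that for the methoxymethyl member, -76.1 kcal/mol, are about the same.

Back at the barriers, the barrier in electronic energy above the separated molecules at B3LYP-D3(BJ)/def2-SVP in the gas phase for the cyanomethyl member, 9.7 kcal/mol, is lower than that for the methoxymethyl member, 10.9 kcal/mol.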